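`CC(C)[N:2]=[N+:9]=[N-:6].C[C:7]#[CH:3]>>CC(C)[n:2]1[n:9][n:6][cH:3][c:7]1C`

`COc1ccc([N:2]=[N+:9]=[N-:6])cc1.C[C:7]#[CH:3]>>COc1ccc(-[n:2]2[n:9][n:6][cH:3][c:7]2C)cc1`

Taken from left to right as drawn, the one reaction is a 1,3-dipolar cycloaddition of an azide to an alkyne and so is the other.

The two drawings differ in one place, the group on N2: the isopropyl member carries an isopropyl group there, and the 4-methoxyphenyl member carries a 4-methoxyphenyl group. In each reaction the left-hand side holds two separate molecules. One is the azide, with its chain of N2, N9 and N6. The other is propyne, with a triple bond between C7 and C3, a methyl group on C7 and a hydrogen on C3. The right-hand side of each reaction holds one molecule, a triazole, whose five-membered ring runs N2, N9, N6, C3, C7. Two bonds form, N2-C7 and N6-C3, and the left-hand side has neither of them. The triple bond between C7 and C3 is gone on the right-hand side, as are the drawn double bonds between N2 and N9 and between N9 and N6, and the formal charges on N9 and N6. The changed group sits directly on N2, an atom that gains a new bond, on both sides of the reaction. In the isopropyl member, the central carbon of the group is the atom attached to N2. In the 4-methoxyphenyl member, a carbon of the benzene ring is attached to N2, and the methoxy group stands at the opposite ring position.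

One definition serves both members: right-hand side less left-hand side, taken between the separate, relaxed molecules of the two sides; the reaction energies compared come from the single level B3LYP-D3(BJ)/def2-SVP, for the gas phase; a difference of 1.0 kcal/mol or less is too close to call; above that, the lower reaction energy is the more negative or less positive one; the four numbers rest on the structures optimised at B3LYP-D3(BJ)/def2-SVP, on which the harmonic frequencies are computed at the same level; in the free energies the temperature is 298.15 K and each molecule is an ideal gas at 1 atm; two molecules end as one in both reactions: translation and rotation are given up for vibration, a loss of entropy that the free energy counts and the electronic energy does not.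

In electronic energy, -73.9 kcal/mol is computed as the reaction energy of the isopropyl member, -70.2 kcal/mol as that of the 4-methoxyphenyl member: a difference of 3.7 kcal/mol, and the isopropyl member lies lower.

In free energy the reaction energy of the isopropyl member is -56.7 kcal/mol and that of the 4-methoxyphenyl member -52.8 kcal/mol; the two differ by 3.9 kcal/mol, with the isopropyl member the lower.

The difference, the 4-methoxyphenyl member's reaction energy less the isopropyl member's, is what a formal exchange would cost or give: the 4-methoxyphenyl member's reaction forwards together with the isopropyl member's backwards.

The step from electronic energy to free energy changes the reaction energy of the isopropyl member by +17.2 kcal/mol and that of the 4-methoxyphenyl member by +17.4 kcal/mol; that takes the difference from +3.7 kcal/mol to +3.9 kcal/mol: a change of 0.2 kcal/mol.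

Within the class (420 counted pairs from 327 reactions), this change of the kind of energy shifts a reaction energy by 18.2 kcal/mol and the difference within a pair by 0.4 kcal/mol, median sizes; in eight pairs out of ten the difference changes by at most 0.8 kcal/mol; for the 264 pairs that can be ranked in electronic energy, the ranking in free energy is the same in 225, reversed in none and too close to call in 39; this pair was itself counted.

Looking ahead to the next pair of this class, estimate the difference in free energy by the one in electronic energy; eight times out of ten the two lie within 0.8 kcal/mol; the ranking is kept in 225 of 264 ranked pairs; one reaction energy alone shifts by 18.2 kcal/mol in the median, at least double the 0.4 kcal/mol of a difference; the 0.8 kcal/mol reflects how the differences scatter, not how accurate the harmonic treatment is.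

Carried over unchanged, this pair's difference would be off by 0.2 kcal/mol, within the 0.8 kcal/mol allowed; the ranking is the same both times: the isopropyl member lies lower in electronic energy and in free energy.

How often such an estimate holds was counted on some computed cases of the class; for further cases it may hold less often.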